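In `CC(C)/[CH:7]=[S+:3]/[O-:5].Fc1ccccc1[CH:1]=[CH2:9]>>CC(C)[C@@H:7]1[S:3][O:5][C@@H:1](c2ccccc2F)[CH2:9]1`, C7 carries a hydrogen and an isopropyl group and is doubly bonded to S3, which in turn bears O5. S3 holds the formal positive charge and O5 the formal negative one. In the other molecule, C1 carries a phenyl ring with an ortho fluorine, and C9 is a methylene end. As drawn, from left to right, this step is a 1,3-dipolar cycloaddition of a sulfine (a thiocarbonyl oxide) to an alkene. Two bonds form: C7-C9 and O5-C1. C7-S3 drops to a single bond, and C9-C1 drops to a single bond. C7 is joined to C9 and O5 to C1, so a ring closes: the product is a five-membered ring of C7, S3, O5, C1 and C9, with the isopropyl group on C7 and the fluorinated aryl group on C1. At the saddle point the reacting atoms form a ring of five atoms, and the shape is exo.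

How high does this saddle point lie above the two separated molecules, and how much energy does the step release? How far do those two numbers differ from one level of theory to another? The saddle point and the minima on both sides were optimised at B3LYP-D3(BJ)/def2-SVP, and each further level is a single point on those geometries. Barriers are counted from the separated molecules; unless something else is named they are given in electronic energy, in the gas phase, at B3LYP-D3(BJ)/def2-SVP. The calculation finds a 5.4 kcal/mol barrier in electronic energy above the separated molecules at B3LYP-D3(BJ)/def2-SVP in the gas phase. Between the two sides of the step stands a reaction energy of -44.6 kcal/mol in electronic energy between the separate, relaxed molecules of the two sides at B3LYP-D3(BJ)/def2-SVP in the gas phase.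

The next level keeps the method and replaces the basis set. Its single point yields a 5.8 kcal/mol barrier in electronic energy above the separated molecules at B3LYP-D3(BJ)/6-31G(d)//B3LYP-D3(BJ)/def2-SVP in the gas phase. For the two sides, the same level gives a reaction energy of -43.3 kcal/mol in electronic energy between the separate, relaxed molecules of the two sides at B3LYP-D3(BJ)/6-31G(d)//B3LYP-D3(BJ)/def2-SVP in the gas phase. Going from B3LYP-D3(BJ)/def2-SVP to B3LYP-D3(BJ)/6-31G(d)//B3LYP-D3(BJ)/def2-SVP, in electronic energy in the gas phase, moves the barrier, counted from the separated molecules, by 0.4 kcal/mol, which counts as about the same.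

The level after that returns to the basis set of the geometry and leaves out the dispersion term. Here the saddle point comes out with a 14.7 kcal/mol barrier in electronic energy above the separated molecules at B3LYP/def2-SVP//B3LYP-D3(BJ)/def2-SVP in the gas phase. The two sides are separated by a reaction energy of -35.1 kcal/mol in electronic energy between the separate, relaxed molecules of the two sides at B3LYP/def2-SVP//B3LYP-D3(BJ)/def2-SVP in the gas phase. Going from B3LYP-D3(BJ)/def2-SVP to B3LYP/def2-SVP//B3LYP-D3(BJ)/def2-SVP, in electronic energy in the gas phase, raises the barrier, counted from the separated molecules, by 9.3 kcal/mol.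

Two further levels remain, each with a functional and a basis set of its own. The single point at ωB97X-D/6-311+G(d,p) yields a 13.6 kcal/mol barrier in electronic energy above the separated molecules at ωB97X-D/6-311+G(d,p)//B3LYP-D3(BJ)/def2-SVP in the gas phase. Beside it stands a reaction energy of -43.3 kcal/mol in electronic energy between the separate, relaxed molecules of the two sides at ωB97X-D/6-311+G(d,p)//B3LYP-D3(BJ)/def2-SVP in the gas phase. Going from B3LYP-D3(BJ)/def2-SVP to ωB97X-D/6-311+G(d,p)//B3LYP-D3(BJ)/def2-SVP, in electronic energy in the gas phase, raises the barrier, counted from the separated molecules, by 8.2 kcal/mol.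

The remaining single point, at ωB97M-V/def2-TZVP, yields a 17.5 kcal/mol barrier in electronic energy above the separated molecules at ωB97M-V/def2-TZVP//B3LYP-D3(BJ)/def2-SVP in the gas phase. Beside it stands a reaction energy of -36.5 kcal/mol in electronic energy between the separate, relaxed molecules of the two sides at ωB97M-V/def2-TZVP//B3LYP-D3(BJ)/def2-SVP in the gas phase. Going from B3LYP-D3(BJ)/def2-SVP to ωB97M-V/def2-TZVP//B3LYP-D3(BJ)/def2-SVP, in electronic energy in the gas phase, raises the barrier, counted from the separated molecules, by 12.1 kcal/mol.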